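Student: Which bonds have to be made and broken to get from the left side to the right side of `C[n:8]1[n:2][n:6][c:5](-c2ccc(-c3ccccc3)cc2)[n:1]1>>C[N-:8][N+:1]#[C:5]c1ccc(-c2ccccc2)cc1.[N:2]#[N:6]`?

Tutor: C5-N6 and N8-N2 are the two bonds that break, and no bond forms between atoms that start apart. The step drawn here, read from left to right, is a loss of dinitrogen from a 2-substituted tetrazole to a nitrile imine. The reactant `C[n:8]1[n:2][n:6][c:5](-c2ccc(-c3ccccc3)cc2)[n:1]1` has a five-membered ring of four nitrogen atoms and one carbon atom. Read from the atom with the methyl group, the ring runs N8, N2, N6, C5, N1, and N1 closes back onto N8. C5 carries a phenyl ring that bears a second phenyl ring at its para position. N1, N2 and N6 carry no substituent, and no atom of the reactant has a formal charge. Cutting C5-N6 and N8-N2 opens the ring at two places: N2 loses N8, N6 loses C5, and the pair leaves as a molecule of its own, `[N:2]#[N:6]`, in which N2-N6 is drawn as a triple bond. The other three ring atoms make up the open chain of `C[N-:8][N+:1]#[C:5]c1ccc(-c2ccccc2)cc1`, with N1 in the middle and N8 and C5 at its two ends. In that chain N8 has a formal negative charge, N1 has a formal positive charge, and C5-N1 is drawn as a triple bond.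

Nothing was optimised in a solvent model: the gas-phase geometries are kept, and the energy in such a model is computed on them as they are; each barrier stands above the reactant at its lowest located minimum; the level is B3LYP-D3(BJ)/def2-SVP throughout, and the kind of energy is electronic. This step's barrier stands at 47.2 kcal/mol in a conductor-like polarizable continuum model of acetonitrile and at 48.4 kcal/mol in the SMD (solvation model based on density) continuum model of acetonitrile: the change of model shifts the barrier by +1.2 kcal/mol. With 274 steps of this class counted, eight of ten shifts lie from +0.7 kcal/mol to +1.3 kcal/mol, around a median of +1.1 kcal/mol; this step, itself counted, lies within that span. With a further step of the class in view, the barrier in the conductor-like model of acetonitrile plus 1.1 kcal/mol serves as the estimate of the one in the SMD model of acetonitrile; the margin that goes with the estimate is 0.4 kcal/mol (so far does the span reach from its median); the margin is on the shift alone, not on how true either model is. Carried out on this step, the rule gives 47.2 kcal/mol plus 1.1 kcal/mol, that is 48.3 kcal/mol; the calculation in the SMD model of acetonitrile gives 48.4 kcal/mol, a distance of 0.1 kcal/mol, inside the margin; with nothing added the gap would be 1.2 kcal/mol.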